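`COC(=O)[C:8]1=[CH:9][C@@H:6]2C[C@H](c3nccs3)[C@H:1]1[O:7][C:4]2=O`

The bonds C6-C4 and C1-O7 are the place to begin, in the step as drawn: `COC(=O)[C:8]1=[CH:9][C@@H:6]2C[C@H](c3nccs3)[C@H:1]1[O:7][C:4]2=O>>COC(=O)[C:8]1=[CH:1][C@@H](c2nccs2)C[CH:6]=[CH:9]1.O=[C:4]=[O:7]`.

As drawn, from left to right, this step is a retro-Diels-Alder loss of carbon dioxide from the bicyclic adduct of a 2-pyrone and an alkene.

What is the molecule on the left? It holds a six-membered carbon ring. Starting from C1, that ring runs through C8, C9 and C6, then a methylene carbon, then a carbon bearing a thiazole ring, which is bonded back to C1. A lactone bridge spans C1 and C6: C1 bears O7, O7 is bonded to the carbonyl carbon C4, and C4 is bonded to C6.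

What stands on the right? There are two molecules. One is carbon dioxide, made up of C4, O7 and the carbonyl oxygen of the lactone. The other is a cyclohexadiene that carries the ester and thiazole groups.

Which bonds are gone, and which are new? C6-C4 breaks, and C1-O7 breaks. No two atoms that stand apart on the left are joined on the right. Among the bonds already present, C6-C9 rises to a double bond, C8-C1 rises to a double bond, and O7-C4 rises to a double bond, while C9-C8 drops to a single bond.

What stands at the reacting atoms? C8 bears a methyl ester group. C1, C6 and C9 each carry one hydrogen. The thiazole ring is attached through its carbon between nitrogen and sulfur, on the ring carbon next to C1, and the methylene carbon is next to C6.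

Both levels are run on one set of geometries, from B3LYP-D3(BJ)/def2-SVP; the energies are electronic, in the gas phase; each reaction energy is taken between the separate, relaxed molecules of the two sides.

The reaction energy of this step is -1.1 kcal/mol at B3LYP-D3(BJ)/def2-SVP, -7.9 kcal/mol at B3LYP-D3(BJ)/def2-TZVP; the shift is -6.8 kcal/mol.

Within the class, over 384 counted steps, the median shift is -6.7 kcal/mol, with eight of ten between -7.5 kcal/mol and -6.2 kcal/mol; this step is among those counted and lies inside that span.

On a further step of the class, take 6.7 kcal/mol off the value at B3LYP-D3(BJ)/def2-SVP, and the result estimates its reaction energy at B3LYP-D3(BJ)/def2-TZVP, usually to within 0.8 kcal/mol, that span's farthest reach from its median; the margin tells how well the one level can stand in for the other in this class, not how accurate either is.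

This step by the rule: -1.1 kcal/mol less 6.7 kcal/mol comes to -7.8 kcal/mol; the value computed at B3LYP-D3(BJ)/def2-TZVP is -7.9 kcal/mol, a gap of 0.1 kcal/mol, inside the margin.

How often such an estimate holds was counted on some computed cases of the class; for further cases it may hold less often.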